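The reaction as drawn is `Br[C:9]([CH:3]=[CH2:7])=[CH2:8].FC(F)(F)[CH:5]=[O:4]>>FC(F)(F)[C@H:5]1[CH2:7][CH:3]=[C:9](Br)[CH2:8][O:4]1`. Bromine sits on C9, an inner carbon of the diene, and the trifluoromethyl group sits on C5, the carbonyl carbon of the aldehyde. The step drawn here, read from left to right, is a hetero-Diels-Alder reaction of a diene with a heterodienophile. The diene is `[CH2:7]=[CH:3][C:9](=[CH2:8])Br`: a chain of four carbons, C8, C9, C3 and C7, with the double bonds C9-C8 and C7-C3 joined through the single bond C3-C9. Its two chain ends, C8 and C7, are unsubstituted methylene carbons, and C3 carries one hydrogen. The aldehyde is `[O:4]=[CH:5]C(F)(F)F`: C5 bears one hydrogen and the trifluoromethyl group, and O4 is double-bonded to C5 and bears nothing else.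

Two bonds form, and each joins a chain end of the diene to one atom of the carbonyl group. C7-C5 is a new bond from the methylene end remote from the bromine to the carbon bearing the trifluoromethyl group. C8-O4 is a new bond from the methylene end attached to the bromine-bearing carbon to the oxygen. Within the chain, C3-C9 rises to a double bond, C7-C3 drops to a single bond, and C9-C8 drops to a single bond. In the carbonyl group, C5-O4 drops to a single bond. At the saddle point the reacting atoms form a ring of six atoms, and its shape is endo.

The product `FC(F)(F)[C@H:5]1[CH2:7][CH:3]=[C:9](Br)[CH2:8][O:4]1` contains a new ring of six atoms with O4 as its one heteroatom. Bromine now stands on a ring double bond, and C5 is a stereocentre bearing hydrogen and the trifluoromethyl group.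

Counted from the separated molecules: electronic energies, gas phase, geometries from B3LYP-D3(BJ)/def2-SVP throughout. From B3LYP/def2-SVP to B3LYP-D3(BJ)/def2-SVP this step's barrier goes from 19.8 kcal/mol to 12.7 kcal/mol: by -7.1 kcal/mol. That move has a median of -7.2 kcal/mol in its class (638 steps computed alike) and runs from -8.9 kcal/mol to -6.0 kcal/mol in eight of ten: this step lies inside that span. In eight of ten or more of these steps the class's median, added to the barrier at B3LYP/def2-SVP, gave the barrier at B3LYP-D3(BJ)/def2-SVP to within 1.7 kcal/mol: on a next step of the class computed alike allow for that much. For this step too the sum came within the allowance: 12.6 kcal/mol, 0.1 kcal/mol from its barrier at B3LYP-D3(BJ)/def2-SVP.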